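Student: Looking at `C[Si](C)(C)O[CH2:8][C:4]([N-:1][O:7][C:2](C)=O)=[O:9]>>C[C:2](=O)[O-:7].C[Si](C)(C)O[CH2:8][N:1]=[C:4]=[O:9]`, how high is the barrier, and what does the transition state look like?

Tutor: Let us begin where the forecaster began, with nothing but the structures. The forecaster thought first of the acetoxy group on N1 and judged it an excellent leaving group. It reasoned that the negative charge on N1 would spread into the carbonyl at C4 and O9.

Now take the drawing slowly, reading it from left to right. N1 bears the negative charge and stands between the carbonyl carbon C4 and the oxygen O7. C4 also carries C8, a methylene carbon, and C8 carries the oxygen of the trimethylsilyl ether. On the right, C8 sits on N1, and O7 has left with the acetyl carbon C2 as a separate ion. Two bonds break, C8-C4 and N1-O7, and one forms, C8-N1. C4-N1 rises to a double bond, which gives the cumulated isocyanate.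

The step drawn here, read from left to right, is a Lossen rearrangement of an O-acyl hydroxamate anion to an isocyanate and a carboxylate ion.

Back to the forecaster and its picture of the transition state. It reasoned that heterolysis of N1-O7 alone would leave an electron-poor nitrogen. It expected C8 to slide from C4 to N1 in the same motion. The forecaster pictured C8 partly bonded to both C4 and N1 at the transition state. It thought that the oxygen on C8 could donate some electron density into that bridging carbon. The departing group should also gain from its own delocalisation and from the surrounding medium. The forecaster reasoned that the delocalised charge of the reactant would lower its energy somewhat relative to the transition state, and it guessed a barrier from there. It expected C8-C4 to be markedly stretched and still unbroken at the transition state. It expected C8-N1 to be forming and still long. The forecaster assumed that the leaving group would depart synchronously with the migration, so the transition state should sit near the middle of the path.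

Now for what the calculation gives, one bond at a time. Start with the carbon that moves: the optimised structures have C8-C4 measuring 1.54 Å at the reactant end of the path and C8-C4 measuring 1.76 Å at the transition state. The forecast of 1.85 Å for C8-C4 is 0.09 Å longer than the calculated value and counts as a hit. Turn to the new bond, where the path ends with C8-N1 measuring 1.45 Å at the product end of the path and passes through C8-N1 measuring 2.14 Å at the transition state. The forecast of 2.05 Å for C8-N1 is 0.09 Å shorter than the calculated value and counts as a hit. The third bond, the one to the leaving oxygen, appears as N1-O7 measuring 1.45 Å at the reactant end of the path and as N1-O7 measuring 2.12 Å at the transition state.

Lengths are one measure, and bonding is another. For the bonding, the bond orders are of Wiberg's kind, in the IAO basis and the charges are IAO charges, at B3LYP-D3(BJ)/ma-def2-SVP (with p functions on hydrogen). The calculation finds C8-N1 with a bond order of 0.22 at the transition state. The bond order of C8-C4 at the transition state, 0.55, is larger than that of N1-O7, 0.27. Around C4 stand C4-N1 with a bond order of 1.77 at the transition state and C4-O9 with a bond order of 1.57. On the acetyl side there is C2-O7 with a bond order of 1.38.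

How far has each bond come? C8-N1 has made 22% of its change in bond order. Of the two bonds that break, C8-C4 has made 41% of its change in bond order, and N1-O7 has made 70% of its change in bond order. On average the three forming and breaking bonds stand at 45% of their change in bond order, and the step has a synchronicity of 0.71 at the transition state. The forecaster's guess that the leaving group would depart synchronously does not hold: its departure runs ahead of the migration.

The two atoms of the breaking nitrogen-oxygen bond also carry charges worth a look. For the oxygen, the computed values are O7 with a charge of -0.28 e at the reactant end of the path and O7 with a charge of -0.57 e at the transition state. For the nitrogen, they are N1 with a charge of -0.40 e at the reactant end of the path and N1 with a charge of -0.32 e at the transition state.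

Where on the path, then, does the transition state stand? The blind forecast that the transition state would be central holds: the transition state is central. Along the path the bonds change in one stage, and at the transition state, N1-O7 is further along than C8-N1.

That leaves your first question, the energy. What follows is electronic energy at ωB97M-V/def2-TZVP on geometries from B3LYP-D3(BJ)/ma-def2-SVP (with p functions on hydrogen) in a conductor-like polarizable continuum model of water wherever nothing else is named, with each barrier counted from the reactant at its lowest located minimum; the geometries were optimised in that medium too. For the step as a whole, the calculation arrives at a reaction energy of -28.1 kcal/mol in electronic energy between the separate, relaxed molecules of the two sides at ωB97M-V/def2-TZVP//B3LYP-D3(BJ)/ma-def2-SVP (with p functions on hydrogen) in a conductor-like polarizable continuum model of water. The continuum has its share in the climb: going from the gas phase to a conductor-like polarizable continuum model of water at B3LYP-D3(BJ)/ma-def2-SVP (with p functions on hydrogen), both on the geometries optimised in a conductor-like polarizable continuum model of water, in electronic energy, lowers the barrier, counted from the reactant at its lowest located minimum, by 5.2 kcal/mol. As for the height of the climb itself, on the geometries optimised at B3LYP-D3(BJ)/ma-def2-SVP (with p functions on hydrogen), the saddle point's and those of the minima on both sides, the barrier in electronic energy above the reactant at its lowest located minimum in a conductor-like polarizable continuum model of water comes to 23.8 kcal/mol at B3LYP-D3(BJ)/ma-def2-SVP (with p functions on hydrogen), 30.1 kcal/mol at M06-2X/def2-TZVP, 26.4 kcal/mol at PBE0-D3(BJ)/def2-TZVP, 27.7 kcal/mol at ωB97X-D/def2-TZVP and 29.1 kcal/mol at ωB97M-V/def2-TZVP. The blind forecast of 24.0 kcal/mol for the barrier in electronic energy above the reactant at its lowest located minimum at ωB97M-V/def2-TZVP//B3LYP-D3(BJ)/ma-def2-SVP (with p functions on hydrogen) in a conductor-like polarizable continuum model of water lies 5.1 kcal/mol under the calculated value.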